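The forecaster had the structures, the bonds that change, the level and the medium; it had no energy, length or bond order from the calculation. The step as drawn is `C[C:1](=[O:7])[O:2][C@:3](C)(C=O)[CH3:4]>>C[C:1]([OH:7])=[O:2].C[C:3](C=O)=[CH2:4]`. As drawn, from left to right, this step is an ester pyrolysis (syn elimination of an acid from a carboxylic or carbonic ester).

The drawing can be read directly. C1 is the carbonyl carbon of an acetate, with O7 as its carbonyl oxygen, and its other oxygen, O2, is joined to C3. C3 bears O2, the methyl carbon C4, a second methyl group and a formyl group. H4 sits on C4. H4-O7 forms, and H4-C4 and C3-O2 break. C4-C3 rises to a double bond, which stands next to the formyl group in `C=C(C)C=O`. In the acid `C[C:1](=[O:2])[OH:7]`, O2-C1 rises to a double bond and C1-O7 drops to a single bond.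

The forecaster reasoned that a fully substituted carbon such as C3 would give up O2 readily. It thought that the branched C3 would help carry positive character. It thought that the formyl group would pull electron density away and work against that help. The forecaster argued that the new double bond would be conjugated with the aldehyde in the product, and that the s-cis arrangement would already develop part of this conjugation. On balance the forecaster expected a barrier somewhat below that of a plain primary acetate. For the geometry it expected C3-O2 to be already long at the transition state. It expected H4 to stand roughly midway between C4 and O7. The forecaster judged that bond breaking at carbon would be further on than the proton transfer, and that the transition state would be central overall.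

The calculation locates a structure with a single imaginary frequency of 1106i cm-1, and the path has a single stage. H4-O7 makes up 53% of the stretching of the three forming and breaking bonds in the imaginary mode, H4-C4 makes up 45% of the stretching of the three forming and breaking bonds in the imaginary mode, and C3-O2 makes up 2% of the stretching of the three forming and breaking bonds in the imaginary mode. This transition state is a ring of six atoms, with the formyl group s-cis to the forming C4-C3 double bond and with an angle H4-C4-C3-O2 of -6° at the transition state.

The distances come next. The hydrogen starts on C4 with an H4-C4 distance of 1.10 Å at the reactant end of the path, and the transition state has an H4-C4 distance of 1.28 Å at the transition state. On the forming bond, the product side has an H4-O7 distance of 0.98 Å at the product end of the path, and the optimised transition state shows an H4-O7 distance of 1.36 Å at the transition state. The forecast of 1.30 Å for H4-O7 is 0.06 Å shorter than the calculated value and counts as a hit. For the bond to the departing oxygen, the reactant side has a C3-O2 distance of 1.45 Å at the reactant end of the path, and the transition state has a C3-O2 distance of 2.10 Å at the transition state. The forecast of 2.05 Å for C3-O2 is 0.05 Å shorter than the calculated value and counts as a hit.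

On the energies, barriers are counted from the reactant at its lowest located minimum; unless something else is named they are given in electronic energy, in the gas phase, at ωB97M-V/def2-TZVP//B3LYP-D3(BJ)/def2-SVP. The calculation assigns the step as a whole a 15.3 kcal/mol reaction energy in electronic energy between the separate, relaxed molecules of the two sides at ωB97M-V/def2-TZVP//B3LYP-D3(BJ)/def2-SVP in the gas phase. For the climb to the transition state it arrives at a 49.3 kcal/mol barrier in electronic energy above the reactant at its lowest located minimum at ωB97M-V/def2-TZVP//B3LYP-D3(BJ)/def2-SVP in the gas phase. The blind forecast of 41.0 kcal/mol for the barrier in electronic energy above the reactant at its lowest located minimum at ωB97M-V/def2-TZVP//B3LYP-D3(BJ)/def2-SVP in the gas phase lies 8.3 kcal/mol under the calculated value.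

The remaining question is how far each bond has come, and here by bond order is meant the Wiberg bond order in the IAO basis, by charge the IAO charge, at B3LYP-D3(BJ)/def2-SVP. The three bonds drawn as forming or breaking stand at a bond order of 0.32 for H4-O7 at the transition state, a bond order of 0.51 for H4-C4 and a bond order of 0.28 for C3-O2. Elsewhere in the ring the same structure has a bond order of 1.33 for C4-C3, a bond order of 1.42 for O2-C1 and a bond order of 1.45 for C1-O7. H4-O7 has covered 40% of the way to its product bond order, H4-C4 has covered 48% of the way to its product bond order, and C3-O2 has covered 69% of the way to its product bond order. C3-O2 is further along than H4-O7 at the transition state. On average the three forming and breaking bonds stand at 52% of their change in bond order at the transition state. The blind forecast that the transition state would be central holds: the transition state is central.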